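The groups on and beside the reacting atoms can be read from the step as drawn: `CC(=O)[N-:9][N+:6](C)=[CH2:3].COC[C:2]#[CH:8]>>COC[C:2]1=[CH:8][N:9](C(C)=O)[N:6](C)[CH2:3]1`. As drawn, from left to right, this step is a 1,3-dipolar cycloaddition of an azomethine imine to an alkyne. The azomethine imine presents a chain of C3, N6 and N9, in which C3 is a methylene end, double-bonded to N6. N6 carries a methyl group and the formal positive charge, while N9, bonded to N6, carries an acetyl group and the formal negative charge. The alkyne is a neutral molecule with a terminal triple bond: C8 carries one hydrogen, and C2 carries a methoxymethyl group. The product is a neutral molecule with a five-membered ring that contains two bonded nitrogens and one carbon-carbon double bond. C3-C2 is a new bond, and it ties the methylene end to the alkyne carbon that bears the methoxymethyl group. N9-C8 is the other new bond, and it puts the acetyl-bearing nitrogen on the alkyne carbon that bears the hydrogen. C3-N6 drops to a single bond. C2-C8 drops to a double bond. Neither of these two links is gone on the product side. N6 and N9 have no formal charge in the product.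

By reaction energy is meant the difference between the separate, relaxed molecules of the two sides; the energies are electronic, in the gas phase; both levels are run on one set of geometries, from B3LYP-D3(BJ)/def2-SVP. For this step the calculation gives a reaction energy of -67.3 kcal/mol at B3LYP-D3(BJ)/def2-SVP and of -65.4 kcal/mol at ωB97M-V/def2-TZVP: the reaction energy shifts by +1.9 kcal/mol. In this class, with 137 steps counted, the median shift is +1.7 kcal/mol and eight of ten fall between +0.7 kcal/mol and +2.8 kcal/mol; this step is among those counted and lies inside that span. As to a further step of the class, add 1.7 kcal/mol to its reaction energy at B3LYP-D3(BJ)/def2-SVP to estimate the one at ωB97M-V/def2-TZVP, allowing 1.1 kcal/mol (how far the span above reaches from its median); that margin is on the change of level alone. Worked on this step, -67.3 kcal/mol plus 1.7 kcal/mol makes -65.6 kcal/mol, against -65.4 kcal/mol at ωB97M-V/def2-TZVP; the difference, 0.2 kcal/mol, is inside the margin.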